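How high is the climb in `COC(=O)C[N+:1](=[CH2:9])[O-:5].C1C[CH:7]=[CH:2]1>>COC(=O)C[N:1]1[CH2:9][C@H:2]2CC[C@H:7]2[O:5]1`, and what does its transition state look like?

The forecaster pictured C9 and O5 as the two ends of a dipole closing across an alkene. That is a good place for us to begin as well, with nothing but the drawing in hand.

As drawn, from left to right, this step is a 1,3-dipolar cycloaddition of a nitrone to an alkene. Partner A is `[CH2:9]=[N+:1]([O-:5])CC(=O)OC`, which bears N1, O5 and C9, and partner B is `[CH:7]1=[CH:2]CC1`, which bears C2 and C7.

Let us read the drawing slowly. In partner A, N1 carries the positive formal charge and O5 the negative one. C9 is a methylene end, joined to N1 by a double bond. N1 also bears a methylene group that carries the ester group. In partner B, C2 and C7 are the two double-bonded carbons of a four-membered ring. Two bonds form, C9-C2 and O5-C7. C9-N1 drops to a single bond, and so does C2-C7. The product holds a five-membered ring of N1, C9, C2, C7 and O5, fused to the four-membered ring along C2-C7.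

Now follow the forecaster's reasoning from there. The forecaster reasoned that the ester group would act only as a weak pull on the dipole. It reasoned that partner B would behave as a plain alkene electronically. The forecaster argued that bending the alkene carbons should cost less in a four-membered ring. The forecaster concluded that the addition should be fairly easy. The forecaster reasoned that neither partner would polarize the other strongly, so the two new bonds should form at nearly the same pace. At the saddle point C9-C2 should be a little shorter than O5-C7. The forecaster expected a strongly exothermic step because the double bond of the alkene would give way to two single bonds. That step should have an early transition state with long forming bonds.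

Let us leave the drawing and turn to the calculation, one question at a time. For all that comes, the level is ωB97M-V/def2-TZVP//B3LYP-D3(BJ)/def2-SVP in the gas phase, the energies are given in electronic energy and a barrier is counted from the separated molecules, unless something else is named.

Begin with the height of the climb. The calculation arrives at a barrier that comes to 9.2 kcal/mol in electronic energy above the separated molecules at ωB97M-V/def2-TZVP//B3LYP-D3(BJ)/def2-SVP in the gas phase. The blind forecast of 11.5 kcal/mol for the barrier in electronic energy above the separated molecules at ωB97M-V/def2-TZVP//B3LYP-D3(BJ)/def2-SVP in the gas phase proved 2.3 kcal/mol too high. The step as a whole comes with a reaction energy of -46.4 kcal/mol in electronic energy between the separate, relaxed molecules of the two sides at ωB97M-V/def2-TZVP//B3LYP-D3(BJ)/def2-SVP in the gas phase.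

You may also ask how the frontier orbitals of the two molecules line up. Partner A has the HOMO of partner A at -6.3 eV at B3LYP-D3(BJ)/def2-SVP and the LUMO of partner A at -0.9 eV at B3LYP-D3(BJ)/def2-SVP. Partner B has the HOMO of partner B at -6.8 eV at B3LYP-D3(BJ)/def2-SVP and the LUMO of partner B at 0.4 eV at B3LYP-D3(BJ)/def2-SVP. The gap from the HOMO of partner B to the LUMO of partner A at B3LYP-D3(BJ)/def2-SVP, 5.9 eV, is smaller than the gap from the HOMO of partner A to the LUMO of partner B at B3LYP-D3(BJ)/def2-SVP, 6.7 eV.

Now look at the saddle point itself. The optimised structure has a single imaginary frequency of 392i cm-1. C9-C2 makes up 68% of the stretching of the two forming bonds in the imaginary mode, and O5-C7 makes up 32% of the stretching of the two forming bonds in the imaginary mode.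

Take the new carbon-carbon bond next. Here we meet a C9-C2 distance of 2.21 Å at the transition state. The forecast of 2.20 Å for C9-C2 proved 0.01 Å too short, which counts as a hit. The finished bond shows a C9-C2 distance of 1.54 Å at the product end of the path.

Then comes the new carbon-oxygen bond, with an O5-C7 distance of 2.19 Å at the transition state. The forecast of 2.25 Å for O5-C7 proved 0.06 Å too long, which counts as a hit. The closed ring has an O5-C7 distance of 1.43 Å at the product end of the path.

What remains is how far the whole change has run, and for that we need one more convention. Here, by bond order is meant the Wiberg bond order in the IAO basis, by charge the IAO charge, at B3LYP-D3(BJ)/def2-SVP.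

Start with the atoms at the ends of the new bonds. The path begins with a charge of -0.26 e on C9 at the reactant end of the path and passes through a charge of -0.19 e on C9 at the transition state. The oxygen end shows a charge of -0.49 e on O5 at the reactant end of the path and a charge of -0.45 e on O5 at the transition state. On the alkene side we find a charge of -0.16 e on C2 at the reactant end of the path and a charge of -0.18 e on C2 at the transition state. Its neighbour has a charge of -0.14 e on C7 at the reactant end of the path and a charge of -0.08 e on C7 at the transition state.

Now the bonds themselves. Along the path the bonds change in one stage. Three bonds of the old framework stand at a bond order of 1.38 for C9-N1 at the transition state, a bond order of 1.52 for C2-C7 and a bond order of 1.23 for N1-O5. The new pair stands at a bond order of 0.36 for C9-C2 and a bond order of 0.30 for O5-C7. C9-C2 has made 36% of its change in bond order, and O5-C7 has made 31% of its change in bond order. The two forming bonds have made 34% of their change in bond order on average, alongside a synchronicity of 0.91 at the transition state. The blind forecast that the transition state would be early holds: the saddle point is early.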